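Start with the drawing, class, and read the reaction off it: `C[CH2:5][C:4](=O)O.N/[CH:3]=[CH:7]\O>>C[CH2:5][CH:3](N)[CH:7](O)[C:4](=O)O`. What sits on the reacting atoms? In the acid, C4 is the carboxylic acid carbon, carrying the carbonyl oxygen and the hydroxyl group. C5 stands next to it, a methylene carbon that carries the methyl group. In the other partner, C3 and C7 are joined by a double bond. C3 carries the amino group, C7 carries a hydroxyl group, and each of these two carbons has one hydrogen.

Now compare the two sides of the arrow. What has to change? In the product, C5 is bonded to C3 and C4 is bonded to C7, so two new bonds form, C5-C3 and C4-C7. C5-C4 breaks, and C7-C3 drops to a single bond. You can put it this way: the carboxylic acid carbon C4 has left C5 and now sits on C7, while C5 now sits on C3. At the transition state the reacting atoms C5, C4, C7 and C3 form a ring of four atoms.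

That leaves three open questions for you. Where along the path does the transition state lie? How high is it? And do the bonds change together or one after the other?

Two conventions for what comes next. Energies are given in electronic energy at B3LYP-D3(BJ)/def2-SVP in the gas phase, unless something else is named, and a barrier is counted from the complex of the two partners. The bond orders are of Wiberg's kind, in the IAO basis.

Now take the path from the reactant end. Keep your eye on the three bonds C5-C3, C4-C7 and C5-C4. 1% into the stretch of the path in which the bonds change, the electronic energy at B3LYP-D3(BJ)/def2-SVP in the gas phase stands at 18.0 kcal/mol above the complex of the two partners; C5-C3 is 2.94 Å long (bond order 0.00), C4-C7 is 2.28 Å long (0.14), C5-C4 is 1.52 Å long (0.97).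

Go on to the top of the climb. Where is it? The transition state lies at 60% of the stretch of the path in which the bonds change, and judged by how far the bond changes have come, the transition state is central. How high is it? The calculation gives a 61.5 kcal/mol barrier in electronic energy above the complex of the two partners at B3LYP-D3(BJ)/def2-SVP in the gas phase. Right beside it stands a 62.4 kcal/mol barrier in electronic energy above the complex of the two partners at ωB97M-V/def2-TZVP//B3LYP-D3(BJ)/def2-SVP in the gas phase.

What about the sequence of the bonds? Compare C4-C7 with the other two. Along the path C4-C7 changes before C5-C3, and along the path C4-C7 changes before C5-C4. At what point of the stretch does each bond make its change? C4-C7 reaches half of its change at 26% of the stretch of the path in which the bonds change, C5-C4 reaches half of its change at 62% of that stretch, and C5-C3 reaches half of its change at 73% of that stretch.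

Now look at the same three bonds on the far side of the transition state. 76% into the stretch of the path in which the bonds change, the electronic energy at B3LYP-D3(BJ)/def2-SVP in the gas phase stands at 50.4 kcal/mol above the complex of the two partners; C5-C3 is 2.23 Å long (bond order 0.55), C4-C7 is 1.51 Å long (0.91), C5-C4 is 2.23 Å long (0.18). At 76% of that stretch the path is not yet at its end: the energy there lies 60.0 kcal/mol above the minimum at the product end of the path. For the step as a whole, the calculation gives a reaction energy in electronic energy between the minima at the two ends of the path at B3LYP-D3(BJ)/def2-SVP in the gas phase that comes to -9.6 kcal/mol.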